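Stand with me at the reactant end of the path, where every bond is still as drawn on the left of this reaction: `COC(=O)C[C:5]#[N+:4][S-:2].c1csc([CH:6]=[CH2:1])c1>>COC(=O)C[C:5]1=[N:4][S:2][CH2:1][C@H:6]1c1cccs1`

Take the left-hand partner, `COC(=O)C[C:5]#[N+:4][S-:2]`, and read it from its methyl ester group along the chain. A methylene joins the ester carbon to C5, C5 is triply bonded to N4, and N4 is bonded to S2, the terminal atom. Mark the formal charges: plus on N4, minus on S2. Now the second partner, `[CH2:1]=[CH:6]c1cccs1`. Its C6 stands on a five-membered ring that holds one sulfur atom, and C6 is doubly bonded to C1, a bare methylene end.

Now read across to the right-hand side, `COC(=O)C[C:5]1=[N:4][S:2][CH2:1][C@H:6]1c1cccs1`. You will find a five-membered ring holding one nitrogen and one sulfur. Walk round it and you meet C5, N4, S2, C1 and C6, and then C5 again. Two bonds form, C5-C6 and S2-C1, and the drawing shows no bond breaking. C6-C1 drops to a single bond. C5-N4 is drawn triple on the left and double on the right. The formal charges on N4 and S2 are gone on the right. The ring sulfur and the ester group are the same on both sides.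

As drawn, from left to right, this step is a 1,3-dipolar cycloaddition of a nitrile sulfide to an alkene.

Two conventions for everything below. What follows is electronic energy at B3LYP-D3(BJ)/def2-SVP in the gas phase wherever nothing else is named, with each barrier counted from the complex of the two partners. The bond orders are of Wiberg's kind, in the IAO basis.

The path runs in one stage. Where does the transition state lie? The transition state comes at 42% of the stretch of the path in which the bonds change. Early or late, then? Judged by how far the bond changes have come, the transition state is early. And how high does it stand? The climb comes out as an 11.4 kcal/mol barrier in electronic energy above the complex of the two partners at B3LYP-D3(BJ)/def2-SVP in the gas phase. Right beside it stands a 13.8 kcal/mol barrier in electronic energy above the complex of the two partners at ωB97M-V/def2-TZVP//B3LYP-D3(BJ)/def2-SVP in the gas phase.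

Now keep your eyes on C5 and C6, and on S2 and C1. What do C5-C6 and S2-C1 look like at the next stop? 51% into the stretch of the path in which the bonds change, the electronic energy at B3LYP-D3(BJ)/def2-SVP in the gas phase stands at 10.3 kcal/mol above the complex of the two partners; C5-C6 is 2.13 Å long (bond order 0.41), S2-C1 is 2.54 Å long (0.45).

Stay with C5, C6, S2 and C1 for one stop on. 98% into that stretch the energy stands at -23.1 kcal/mol; C5-C6 is 1.59 Å long (bond order 0.92), S2-C1 is 2.10 Å long (0.89).

The point at 98% of that stretch is not the path's end: its energy stands 10.4 kcal/mol above the minimum at the product end of the path. The calculation gives a reaction energy in electronic energy between the minima at the two ends of the path at B3LYP-D3(BJ)/def2-SVP in the gas phase that comes to -33.5 kcal/mol. This step's reaction energy is better taken from ωB97M-V/def2-TZVP, which on the same geometries gives -43.4 kcal/mol.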